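`C[C:5](=[O:3])[CH-:8][N+:7]#[C:9]c1ncco1>>C[c:5]1[o:3][c:9](-c2ncco2)[n:7][cH:8]1`

`C[C:5](=[O:3])[CH-:8][N+:7]#[C:9]C1OCCO1>>C[c:5]1[o:3][c:9](C2OCCO2)[n:7][cH:8]1`

Taken from left to right as drawn, each of the two reactions is a ring closure of a C-acyl nitrile ylide to an oxazole.

Single change between the two: the group on C9, oxazol-2-yl in the oxazol-2-yl member and 1,3-dioxolan-2-yl in the 1,3-dioxolan-2-yl member. The rest of this drawing note goes for both reactions. Left-hand side: an open chain. C5 carries a methyl group and a double bond to O3, and is joined to C8. C8 has one hydrogen and a formal minus charge, N7 next to it has a formal plus charge, and C9 stands at the end of the chain, triple-bonded to N7. Right-hand side: a new five-membered ring, an oxazole, with no formal charges. Going round it: O3, C9, N7, C8, C5, and back to O3. C9-O3 forms and closes the ring; no bond breaks outright. C5-O3 drops to a single bond, C8-C5 rises to a double bond, and C9-N7, triple on the left, is a double bond on the right. The changed group sits directly on C9, an atom whose bonds change, on both sides. The oxazol-2-yl group joins C9 through the ring carbon between its oxygen and nitrogen; the 1,3-dioxolan-2-yl group joins C9 through the ring carbon between its two oxygens.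

For both members the reaction energy is taken between the reactant and the product, each at its lowest located minimum, right-hand side less left-hand side; the reaction energies compared are electronic ones, from the single level B3LYP-D3(BJ)/def2-SVP; lower means further towards the negative; at 1.0 kcal/mol or less apart, two reaction energies are too close to call; the same structures, those optimised in the gas phase, are used in both media.

The oxazol-2-yl member has a reaction energy of -40.5 kcal/mol in the gas phase, the 1,3-dioxolan-2-yl member one of -38.9 kcal/mol: a difference of 1.6 kcal/mol, and the oxazol-2-yl member lies lower.

The reaction energies in a conductor-like polarizable continuum model of acetonitrile are -39.9 kcal/mol (the oxazol-2-yl member) and -38.2 kcal/mol (the 1,3-dioxolan-2-yl member): the oxazol-2-yl member is lower in reaction energy by 1.7 kcal/mol.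

Subtracting the oxazol-2-yl member's reaction energy from the 1,3-dioxolan-2-yl member's gives the energy of a formal exchange: the 1,3-dioxolan-2-yl member's reaction forwards, the oxazol-2-yl member's backwards.

The shifts from the gas phase to the conductor-like model of acetonitrile are +0.6 kcal/mol (the oxazol-2-yl member) and +0.7 kcal/mol (the 1,3-dioxolan-2-yl member); with its sign, the difference is +1.6 kcal/mol before and +1.7 kcal/mol after the change, 0.1 kcal/mol apart.

The count for this class covers 40 pairs built from 41 reactions: a reaction energy shifts by 1.2 kcal/mol in the median, a difference by 0.6 kcal/mol (sizes only); eight in ten differences change by 0.8 kcal/mol at most; 29 pairs can be ranked in the gas phase, and in the conductor-like model of acetonitrile the ranking is unchanged in 26, reversed in none and lost, as too close, in 3; the pairs counted for the class include this pair.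

In the case of one more pair from this class, carry the difference in the gas phase over unchanged; eight times out of ten the difference in the conductor-like model of acetonitrile lies within 0.8 kcal/mol of that; the ranking is kept in 26 of 29 ranked pairs; single reaction energies are shifted at least twice as much, 1.2 kcal/mol against 0.6 kcal/mol in the median; the accuracy of the continuum model is not what these counts test.

This pair: a change of 0.1 kcal/mol in the difference, within the 0.8 kcal/mol that covers eight pairs in ten; and the oxazol-2-yl member keeps the lower reaction energy from the gas phase to the conductor-like model of acetonitrile.

How often such an estimate holds was counted on some computed cases of the class; for further cases it may hold less often.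

The gas-phase reaction energies are better taken from ωB97M-V/def2-TZVP, which on the same geometries gives -48.4 kcal/mol for the oxazol-2-yl member and -47.0 kcal/mol for the 1,3-dioxolan-2-yl member.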